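`C/[N:3]=[N+:2](\C)[N-:6]C(=O)C(F)(F)F.C1C[CH:7]=[CH:4]O1`

Take the bonds N3-C7 and N6-C4, the two that have to be made, and find their atoms in the reaction as drawn: `C/[N:3]=[N+:2](\C)[N-:6]C(=O)C(F)(F)F.C1C[CH:7]=[CH:4]O1>>C[N:3]1[N:2](C)[N:6](C(=O)C(F)(F)F)[C@@H:4]2OCC[C@H:7]12`. As drawn, from left to right, this step is a 1,3-dipolar cycloaddition of an azimine to an alkene. What is the azimine here? You have `C/[N:3]=[N+:2](\C)[N-:6]C(=O)C(F)(F)F`, a chain of three nitrogens: N3, N2 and N6 in a row. N3 carries a methyl group and is double-bonded to N2. N2, the central atom, carries the second methyl group and the formal positive charge. N6, at the other end of the chain, carries the formal negative charge and a trifluoroacetyl group, bonded through its carbonyl carbon. And the alkene? It is `[CH:7]1=[CH:4]OCC1`, a five-membered ring of four carbons and one oxygen, with the double bond between C4 and C7. C4 is the alkene carbon bonded to the ring oxygen, and C7 is the alkene carbon bonded to a ring methylene group. Each of the two carries one hydrogen. Now the changes. N3 bonds to C7, and N6 bonds to C4, so both end nitrogens of the chain attach to the alkene carbons. N3-N2 drops to a single bond. C7-C4 drops to a single bond. What do you have in the product, `C[N:3]1[C@H:7]2CCO[C@H:4]2[N:6](C(=O)C(F)(F)F)[N:2]1C`? A new five-membered ring of N3, N2, N6, C4 and C7, fused to the oxygen ring along C7-C4. The formal charges are gone. C4 now bears the ring oxygen, N6 and its hydrogen; C7 bears N3, the methylene carbon and its hydrogen. The transition state of this step has the endo shape. Electronic energies in the gas phase, barriers from the separated molecules; both levels on geometries from B3LYP-D3(BJ)/def2-SVP. +10.0 kcal/mol: by so much this step's barrier moves from B3LYP-D3(BJ)/def2-SVP, 3.0 kcal/mol, to ωB97M-V/def2-TZVP, 13.0 kcal/mol. The class's own record, 154 steps computed alike: a median move of +7.6 kcal/mol, eight of ten from +5.4 kcal/mol to +9.5 kcal/mol: this step lies over the upper end of that span. Add the class's median to a barrier at B3LYP-D3(BJ)/def2-SVP: in eight of ten or more of these steps the sum lay within 2.2 kcal/mol of the barrier at ωB97M-V/def2-TZVP; on a next step of the class allow for as much. On this step itself 3.0 kcal/mol with the median added gives 10.6 kcal/mol, 2.4 kcal/mol from the 13.0 kcal/mol at ωB97M-V/def2-TZVP: outside that allowance.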